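`C=[C:6](C)[C:9](=O)[O:7][C:1](C)=O`

What has to be made and broken among C1, C6, C9 and O7 in this step, and how far is its barrier corrected?

Good question, and we start from the drawing: `C=[C:6](C)[C:9](=O)[O:7][C:1](C)=O>>C=[C:6](C)[C:1](C)=O.O=[C:9]=[O:7]`.

The class of this step gathers steps that start from one molecule, drawn from two public data sets and recomputed at one level, in each of which, as here, a carbon-carbon bond forms, a carbon-carbon bond breaks, a carbon-oxygen bond breaks and a carbon-oxygen single bond becomes a double bond. The sorting looks at the changing bonds and at which of them share an atom, at nothing beyond in the molecule; the members hold up to 10 non-hydrogen atoms.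

The bond to be made is C1-C6, and the two bonds to be broken are C9-C6 and C1-O7; C9-O7 rises to a double bond. Now look at what each atom carries. The reactant is a mixed anhydride, with O7 bridging two carbonyl carbons. C9 is one of them: it bears a doubly bonded oxygen and is joined to C6. C1 is the other: it bears a doubly bonded oxygen and a methyl group. C6 is an alkene carbon, with a double bond to a methylene end and a single bond to a methyl group. At the saddle point the reacting atoms C1, C6, C9 and O7 form a ring of four atoms. What is new in the ketone product is the C1-C6 bond: C6 now bears the carbonyl carbon C1. C9 now bears its two oxygens, O7 among them, each by a double bond, as carbon dioxide.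

In this class one molecule passes through the saddle point; level, geometries and harmonic frequencies: B3LYP-D3(BJ)/def2-SVP, gas phase; both barriers count from the minimum at the reactant end of the path. Zero-point energy is what a molecule's vibrations keep at absolute zero; a barrier takes in its change from starting point to saddle point. This step has an electronic barrier of 58.5 kcal/mol; with zero-point energy it stands at 56.7 kcal/mol: a correction of -1.8 kcal/mol. In the 101 steps counted for this class the median correction is -3.2 kcal/mol, four in five from -4.4 kcal/mol to -2.2 kcal/mol; this step's correction lies over that range. The rule to carry over: electronic barrier less 3.2 kcal/mol gives the barrier with zero-point energy, within 1.2 kcal/mol for at least four in five counted steps. 58.5 kcal/mol less 3.2 kcal/mol leaves 55.3 kcal/mol; computed: 56.7 kcal/mol; the gap, 1.4 kcal/mol, lies outside the margin.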